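`COC(=O)C[C:9]#[N+:5][S-:1].c1ccc([C:3]#[CH:6])nc1>>COC(=O)C[c:9]1[n:5][s:1][c:3](-c2ccccn2)[cH:6]1`

`COC(=O)C[C:9]#[N+:5][S-:1].c1cc([C:3]#[CH:6])ccn1>>COC(=O)C[c:9]1[n:5][s:1][c:3](-c2ccncc2)[cH:6]1`

The two reactions shown share their class: either one, taken from left to right as drawn, is a 1,3-dipolar cycloaddition of a nitrile sulfide to an alkyne.

The single change between the two structures is the place of the nitrogen in the pyridyl group. On the left-hand side of each reaction stand two molecules. The nitrile sulfide is the same in both members: S1 carries the formal negative charge, N5 the formal positive charge, N5 is bonded to S1 and triple-bonded to C9, and C9 bears a methylene group attached to the methyl ester. The partner is a terminal alkyne, with hydrogen on C6 and the pyridyl group on C3. On the right-hand side stands one molecule, uncharged as drawn, with a five-membered ring of S1, N5, C9, C6 and C3. For both members, the new bonds are C9-C6 and S1-C3. No pair of bonded atoms comes apart: the triple bonds drawn at C9-N5 and C6-C3 on the left-hand side are ring bonds on the right-hand side. The pyridyl group sits directly on C3, an atom whose bonds change: on an alkyne carbon on the left-hand side, on a ring carbon bonded to S1 on the right-hand side. Its nitrogen lies two bonds from C3 in the 2-pyridyl member, next to the attachment carbon, and four bonds from C3 in the 4-pyridyl member, opposite the attachment carbon, on both sides of each reaction.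

Only the kind of energy changes; level and medium stay B3LYP-D3(BJ)/def2-SVP and the gas phase; the four numbers rest on the structures optimised at B3LYP-D3(BJ)/def2-SVP, on which the harmonic frequencies are computed at the same level; a difference of 1.0 kcal/mol or less is too close to call; above that, the lower reaction energy is the more negative or less positive one; right-hand side less left-hand side, taken between the separate, relaxed molecules of the two sides: that is either member's reaction energy; free energy is meant at 298.15 K, with each molecule as an ideal gas at 1 atm; a product that is one molecule has less free motion than the two reactants had, and only the free energy counts that loss of entropy.

For the reaction energy in electronic energy the calculation returns -88.6 kcal/mol for the 2-pyridyl member and -84.6 kcal/mol for the 4-pyridyl member; the difference comes to 4.0 kcal/mol, and the lower value belongs to the 2-pyridyl member.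

The 2-pyridyl member has a reaction energy of -70.1 kcal/mol in free energy, the 4-pyridyl member one of -66.6 kcal/mol: a difference of 3.5 kcal/mol, and the 2-pyridyl member lies lower.

The 4-pyridyl member's reaction energy less the 2-pyridyl member's equals the energy of an exchange on paper, in which the 4-pyridyl member's reaction runs forwards and the 2-pyridyl member's backwards.

The 2-pyridyl member's reaction energy shifts by +18.5 kcal/mol between electronic energy and free energy; the 4-pyridyl member's shifts by +18.0 kcal/mol; with its sign, the difference is +4.0 kcal/mol before and +3.5 kcal/mol after the change, 0.5 kcal/mol apart.

From 281 reactions of this class 363 pairs were formed and counted: a reaction energy shifts by 16.9 kcal/mol in the median, a difference by 0.3 kcal/mol (sizes only); eight in ten differences change by 0.8 kcal/mol at most; for the 186 pairs that can be ranked in electronic energy, the ranking in free energy is the same in 170, reversed in none and too close to call in 16; this pair is part of that count.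

Given a further pair from this class, the difference in electronic energy serves as the estimate in free energy, to within 0.8 kcal/mol eight times out of ten; the ranking is kept in 170 of 186 ranked pairs; for a single reaction energy the median shift is 16.9 kcal/mol, two times the difference's 0.3 kcal/mol or more; what is measured is the change of the kind of energy, not the error of the harmonic treatment.

Carried over unchanged, this pair's difference would be off by 0.5 kcal/mol, within the 0.8 kcal/mol allowed; the 2-pyridyl member stays the lower member, in electronic energy and in free energy.

How often such an estimate holds was counted on some computed cases of the class; for further cases it may hold less often.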